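Bonds to make in `C[C:3](C)=[N+:7]=[N-:1].c1coc([C:4]#[CH:8])n1>>C[C:3]1(C)[N:7]=[N:1][C:4](c2ncco2)=[CH:8]1`: C3-C8 and N1-C4 form, and no bond breaks outright, while C3-N7 drops to a single bond and C8-C4 goes from a triple to a double bond. Now the two molecules. One is a short chain of C3, N7 and N1. C3 carries two methyl groups and no hydrogen. N7 sits in the middle with a formal positive charge, and N1 is the terminal atom with a formal negative charge. The other molecule is an oxazole ring, five atoms with one oxygen and one nitrogen, carrying a carbon-carbon triple bond as its side chain. C4 is the inner carbon of that triple bond and is attached to the ring carbon between the oxygen and the nitrogen. C8 is the outer end and bears one hydrogen. The product has a new ring of five atoms, C3, N7, N1, C4 and C8, and carries no formal charges. In that ring C3 is a saturated carbon bearing its two methyl groups, N1 is now bonded to C4, and C8 keeps its hydrogen.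

31 reactions that we have computed ourselves make up a card (the numbers of one class's reactions, counted together) of this reaction's class: each is, as drawn, a 1,3-dipolar cycloaddition of a diazo compound to an alkyne; they all pair a diazo compound with a terminal alkyne; the card takes, of each reaction, the path that bonds the substituted carbon of the alkyne to the nitrogen end of the dipole. Energies are electronic energies at ωB97M-V/def2-TZVP//B3LYP-D3(BJ)/def2-SVP in the gas phase; a barrier counts from the separated molecules. The card's median barrier is 15.5 kcal/mol, and eight of ten of its barriers lie between 10.4 kcal/mol and 18.7 kcal/mol. With each member left out in turn, the median of the others misses its barrier by 2.5 kcal/mol on the mean and comes within two kcal/mol for 55% of them. For this reaction, left out of the count, the card says 15.6 kcal/mol. This reaction's own calculation finds a barrier of 9.3 kcal/mol. The range of eight in ten of the card's barriers has this one under its lower end. The estimate missed by 6.3 kcal/mol, too high; that is larger than the card's mean error of 2.5 kcal/mol. At the saddle point, for C3-C8 eight of ten of the card's reactions have 2.17 Å to 2.25 Å, the card estimates 2.23 Å, and the calculation gives 2.17 Å; for N1-C4 eight of ten of the card's reactions have 2.26 Å to 2.41 Å, the card estimates 2.34 Å, and the calculation gives 2.52 Å.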